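Which bonds have to be made and broken in `CC[C:5]1=[CH:8][CH:1]=[CH:9]C1.C[N:7]=[O:4]>>CC[C@@:5]12C[C@@H:9]([CH:1]=[CH:8]1)[N:7](C)[O:4]2`, and how high is its barrier?

Two bonds have to be made, C9-N7 and C5-O4; of the bonds already there, none breaks outright, and four change their order: C8-C5, C9-C1, C1-C8 and N7-O4. As drawn, from left to right, this step is a hetero-Diels-Alder reaction of a diene with a heterodienophile.

Let us take the molecules one at a time. The diene is `CC[C:5]1=[CH:8][CH:1]=[CH:9]C1`, an ethylcyclopentadiene. Its ring of five carbons holds C5, C8, C1, C9 and one methylene carbon, which links C9 back to C5. C5 carries the ethyl group and no hydrogen, while C8, C1 and C9 carry one hydrogen each. The two double bonds are C8-C5 and C9-C1, so the ends of the diene are C5 and C9. The heterodienophile is `C[N:7]=[O:4]`, nitrosomethane. N7 carries a methyl group and is joined to O4 by a double bond.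

Now we can follow the electrons' bookkeeping bond by bond. C9-N7 forms at the hydrogen-bearing end of the diene, and C5-O4 forms at the ethyl-bearing end. C8-C5 drops to a single bond, and so does C9-C1. C1-C8 rises to a double bond, and N7-O4 drops to a single bond. At the saddle point, the reacting atoms C5, C8, C1, C9, N7 and O4 form a ring of six atoms, and the shape is exo.

The product is the bicycle `CC[C@:5]12[CH:8]=[CH:1][C@H:9](C1)[N:7](C)[O:4]2`. In it, C5 bears oxygen beside its ethyl group, C9 bears nitrogen beside its hydrogen, and the methylene carbon bridges the two.

On geometries from B3LYP-D3(BJ)/def2-SVP throughout: electronic energies in the gas phase, with barriers from the separated molecules. -0.5 kcal/mol: by so much this step's barrier moves from M06-2X/def2-TZVP, 20.0 kcal/mol, to ωB97M-V/def2-TZVP, 19.5 kcal/mol. Its class, 638 steps computed alike, has a median of -0.2 kcal/mol for that change, with eight of ten from -1.2 kcal/mol to +0.8 kcal/mol: this step lies inside that span. A small median move, -0.2 kcal/mol: on a next step of this class computed alike allow for 1.0 kcal/mol around the barrier at M06-2X/def2-TZVP with the median added: so near the sum came to the barrier at ωB97M-V/def2-TZVP in eight of ten or more of these steps. Held against this step: the sum, 19.8 kcal/mol, lies 0.3 kcal/mol from the barrier at ωB97M-V/def2-TZVP, 19.5 kcal/mol: inside the allowance.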